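The question: what barrier does the step `[H]/N=[CH:6]\[C:8](=O)[NH2:7]>>O=[C:8]=[NH:7].N=[CH2:6]` have in each of two kinds of calculation, where does it stand in its class, and what does that say for a next step of the class?

The bonds to be made and broken are these: C6-H7 forms, N7-H7 breaks, C8-C6 breaks, and C8-N7 rises to a double bond. Steps of two public data sets, computed anew, with the same pattern of forming, breaking and order-changing bonds between the same elements make up its class.

The reactant is a single open-chain molecule, a primary amide whose carbonyl carbon C8 carries an imine carbon, C6. C6 bears one hydrogen and a double bond to an imine nitrogen, and that nitrogen bears one hydrogen of its own. C8 bears the carbonyl oxygen and is joined by single bonds to C6 and to the amide nitrogen N7. N7 bears two hydrogens, and H7 is one of them. H7 has to pass from N7 to C6, two atoms that are both bonded to C8 and not to each other. At the saddle point the reacting atoms C6, C8, N7 and H7 form a ring of four atoms. The carbon-oxygen double bond on C8 and the carbon-nitrogen double bond on C6 are drawn the same on both sides of the arrow, and neither is among the bonds that change. All three species are neutral as drawn, with no formal charge on any atom. One molecule becomes two, with no partner molecule on the reactant side. The products are isocyanic acid, in which C8 stands between double bonds to oxygen and to N7 and N7 keeps one hydrogen, and methanimine, in which C6 now bears two hydrogens, its own and the former H7.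

On geometries from B3LYP-D3(BJ)/def2-SVP throughout: electronic energies in the gas phase, with barriers from the minimum at the reactant end of the path. This step's barrier is 80.7 kcal/mol at B3LYP/def2-SVP and 80.9 kcal/mol at B3LYP-D3(BJ)/def2-SVP: it moves by +0.2 kcal/mol. The 175 steps of its class computed alike show 0.0 kcal/mol in the median for that change, eight of ten between -0.5 kcal/mol and +0.6 kcal/mol: this step lies inside that span. The class's median move, 0.0 kcal/mol, is small: what counts on a next step of this class computed alike is the allowance: the barrier at B3LYP/def2-SVP with the median added came within 0.6 kcal/mol of the barrier at B3LYP-D3(BJ)/def2-SVP in eight of ten or more of these steps. On this step itself 80.7 kcal/mol with the median added gives 80.7 kcal/mol, 0.2 kcal/mol from the 80.9 kcal/mol at B3LYP-D3(BJ)/def2-SVP: within that allowance; taken as it is, the barrier at B3LYP/def2-SVP misses that at B3LYP-D3(BJ)/def2-SVP by 0.2 kcal/mol; this step is itself among the 175 steps counted.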